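A: Start at the reactant end of the path, with `C[C@@H:8]1[O:2][CH:9]=[C:7]1c1ccncc1`. Its four-membered ring runs O2, C8, C7, C9 and back to O2. The ring oxygen O2 links C8 and C9, so the ring holds two carbon-oxygen bonds. C8 carries the methyl group and one hydrogen, C7 carries the pyridine ring, and C9 carries one hydrogen. C9-C7 is the ring's double bond, and C8 is its one stereocentre.

B: And the other side of the arrow?

A: The whole step reads `C[C@@H:8]1[O:2][CH:9]=[C:7]1c1ccncc1>>C/[CH:8]=[C:7](\c1ccncc1)[CH:9]=[O:2]`. The open chain runs C8, C7, C9, O2, with an aldehyde group at C9, the methyl group still on C8 and the pyridine ring still on C7. O2 has one neighbour left, C9, and among the reacting atoms C8 is bonded to C7 alone.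

B: Which bonds does that touch?

A: O2-C8 breaks, O2-C9 rises to a double bond, C7-C8 rises to a double bond, and C9-C7 drops to a single bond.

B: What class of step is that?

A: The step drawn here, read from left to right, is a four-electron ring opening of a 2H-oxete.

B: That settles the drawing. The rest has to come from the calculation.

A: For all that comes now, energies are given in electronic energy at B3LYP-D3(BJ)/def2-SVP in the gas phase, unless something else is named, and a barrier is counted from the minimum at the reactant end of the path. Throughout, the charges are IAO charges and the bond orders are of Wiberg's kind, in the IAO basis.

B: Take the one bond that breaks. What does O2-C8 look like on the climb?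

A: 26% into the stretch of the path in which the bonds change, the electronic energy at B3LYP-D3(BJ)/def2-SVP in the gas phase stands at 18.2 kcal/mol above the minimum at the reactant end of the path; O2-C8 is 1.80 Å long (bond order 0.74).

B: Where does the transition state lie?

A: The transition state lies at 52% of the stretch of the path in which the bonds change, and judged by how far the bond changes have come, the transition state is central.

B: How high does it stand?

A: The calculation finds a barrier of 23.1 kcal/mol in electronic energy above the minimum at the reactant end of the path at B3LYP-D3(BJ)/def2-SVP in the gas phase. Beside it stands a barrier of 26.0 kcal/mol in electronic energy above the minimum at the reactant end of the path at ωB97M-V/def2-TZVP//B3LYP-D3(BJ)/def2-SVP in the gas phase.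

B: Do the four bond changes come apart along the path, or do they run as one?

A: Along the path the bonds change in one stage.

B: At which point of the stretch has O2-C8 reached the midpoint of its change?

A: O2-C8 is half changed at 53% of the stretch of the path in which the bonds change.

B: Now look at O2-C8 once more, on the way down from the saddle point.

A: 95% into the stretch of the path in which the bonds change, the electronic energy at B3LYP-D3(BJ)/def2-SVP in the gas phase stands at 11.7 kcal/mol above the minimum at the reactant end of the path; O2-C8 is 2.30 Å long (bond order 0.13). The point at 95% of that stretch is not the path's end: its energy stands 33.4 kcal/mol above the minimum at the product end of the path. The step has a reaction energy of -21.7 kcal/mol in electronic energy between the minima at the two ends of the path at B3LYP-D3(BJ)/def2-SVP in the gas phase.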